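`C[CH:3]=[N+:2]=[N-:9].CCN(C)[C:4]#[N:5]`

The ring to keep in mind has five reacting atoms: C3, N2, N9, N5 and C4, labelled in `C[CH:3]=[N+:2]=[N-:9].CCN(C)[C:4]#[N:5]>>CCN(C)[C:4]1=[N:5][N:9]=[N:2][C@H:3]1C`. The step drawn here, read from left to right, is a 1,3-dipolar cycloaddition of a diazo compound to a nitrile.

Reading the left side: in the diazo compound, C3 carries a methyl group and one hydrogen and is joined to N2, which is joined to the terminal N9. In the nitrile, C4 carries a nitrogen bearing an ethyl and a methyl group, and it is triply bonded to N5. Two bonds form: C3-C4 and N9-N5. C3-N2 drops to a single bond. C4-N5 is drawn triple on the left and double on the right. The product is a five-membered ring with three nitrogens in a row, and C3 is a stereocentre.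

Two things are open. How high does this saddle point stand? And which number deserves the name "the barrier", once each term is added to the bare energy and the standard state is chosen?

Convention for these notes: what follows is electronic energy at ωB97M-V/def2-TZVP on geometries from B3LYP-D3(BJ)/def2-SVP in the gas phase wherever nothing else is named, with each barrier counted from the separated molecules. The bare saddle point has a barrier in electronic energy above the separated molecules at ωB97M-V/def2-TZVP//B3LYP-D3(BJ)/def2-SVP in the gas phase that comes to 18.9 kcal/mol.

Zero-point energy is the next term to add. Going from electronic energy to electronic energy with zero-point energy at B3LYP-D3(BJ)/def2-SVP in the gas phase raises the barrier, counted from the separated molecules, by 1.6 kcal/mol. On the main level, the step then has a barrier in electronic energy with zero-point energy above the separated molecules at ωB97M-V/def2-TZVP//B3LYP-D3(BJ)/def2-SVP in the gas phase that comes to 20.5 kcal/mol.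

Going from electronic energy to enthalpy at B3LYP-D3(BJ)/def2-SVP in the gas phase moves the barrier, counted from the separated molecules, by 0.7 kcal/mol, which counts as about the same. The same saddle point now carries a barrier in enthalpy above the separated molecules at ωB97M-V/def2-TZVP//B3LYP-D3(BJ)/def2-SVP in the gas phase that comes to 19.6 kcal/mol.

Now for free energy, with every mode treated as harmonic. Going from electronic energy to free energy (harmonic, 1 atm) at B3LYP-D3(BJ)/def2-SVP in the gas phase raises the barrier, counted from the separated molecules, by 14.8 kcal/mol. This step has a barrier in free energy (harmonic, 1 atm) above the separated molecules at ωB97M-V/def2-TZVP//B3LYP-D3(BJ)/def2-SVP in the gas phase that comes to 33.7 kcal/mol.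

What happens on changing the treatment of the low modes? Here the step has a barrier in free energy (low modes after Grimme, 1 atm) above the separated molecules at ωB97M-V/def2-TZVP//B3LYP-D3(BJ)/def2-SVP in the gas phase that comes to 33.9 kcal/mol. Going from electronic energy to free energy (low modes after Grimme, 1 atm) at B3LYP-D3(BJ)/def2-SVP in the gas phase raises the barrier, counted from the separated molecules, by 15.0 kcal/mol.

That leaves the standard state. A standard state says at which pressure or concentration each species is taken, and for a dissolved species the reference is a fixed concentration. With harmonic modes, the step shows a barrier in free energy (harmonic, 1 M) above the separated molecules at ωB97M-V/def2-TZVP//B3LYP-D3(BJ)/def2-SVP in the gas phase that comes to 31.8 kcal/mol. Going from electronic energy to free energy (harmonic, 1 M) at B3LYP-D3(BJ)/def2-SVP in the gas phase raises the barrier, counted from the separated molecules, by 12.9 kcal/mol. With the low modes after Grimme, the step shows a barrier in free energy (low modes after Grimme, 1 M) above the separated molecules at ωB97M-V/def2-TZVP//B3LYP-D3(BJ)/def2-SVP in the gas phase that comes to 32.0 kcal/mol. Going from electronic energy to free energy (low modes after Grimme, 1 M) at B3LYP-D3(BJ)/def2-SVP in the gas phase raises the barrier, counted from the separated molecules, by 13.1 kcal/mol.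

Where does the step lead? The ring product lies at a -24.2 kcal/mol reaction energy in electronic energy between the minima at the two ends of the path at ωB97M-V/def2-TZVP//B3LYP-D3(BJ)/def2-SVP in the gas phase. The geometry level gives a -19.1 kcal/mol reaction energy in electronic energy between the minima at the two ends of the path at B3LYP-D3(BJ)/def2-SVP in the gas phase.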